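Two bonds have to be made in `COC(=O)[N:6]=[N+:1]=[N-:2].C[C:8]#[C:3]C1OCCO1>>COC(=O)[n:6]1[n:1][n:2][c:3](C2OCCO2)[c:8]1C`: N6-C8 and N2-C3. N6 and N2 are the two ends of the azide chain, with N1 standing between them, and C8 and C3 are the two ends of the triple bond. N6 carries the ester group, C8 carries a methyl group, and C3 carries the five-membered ring with two oxygen atoms. No connection between atoms is broken as drawn: N1-N2 and C8-C3 both remain, now as bonds of a new five-membered ring made up of N6, N1, N2, C3 and C8. As drawn, from left to right, this step is a 1,3-dipolar cycloaddition of an azide to an alkyne. How high is the barrier of this step, how much energy does the step release, and how far do these two numbers differ from level to level? The saddle point and the minima on both sides were optimised at B3LYP-D3(BJ)/def2-SVP in the gas phase, and each other level named below is a single-point calculation on those structures. Unless something else is named, barriers are counted from the complex of the two partners and given in electronic energy, in the gas phase, at B3LYP-D3(BJ)/def2-SVP. The calculation places the step at a barrier of 22.6 kcal/mol in electronic energy above the complex of the two partners at B3LYP-D3(BJ)/def2-SVP in the gas phase. For the step as a whole it finds a reaction energy of -60.5 kcal/mol in electronic energy between the minima at the two ends of the path at B3LYP-D3(BJ)/def2-SVP in the gas phase. Two other basis sets come next, on the same functional. The first of them yields a barrier of 20.7 kcal/mol in electronic energy above the complex of the two partners at B3LYP-D3(BJ)/6-31G(d)//B3LYP-D3(BJ)/def2-SVP in the gas phase. Its figure for the whole step is a reaction energy of -61.8 kcal/mol in electronic energy between the minima at the two ends of the path at B3LYP-D3(BJ)/6-31G(d)//B3LYP-D3(BJ)/def2-SVP in the gas phase. From B3LYP-D3(BJ)/def2-SVP to B3LYP-D3(BJ)/6-31G(d)//B3LYP-D3(BJ)/def2-SVP the barrier, counted from the complex of the two partners, falls by 1.9 kcal/mol; both barriers are in electronic energy in the gas phase. The second basis set yields a barrier of 23.0 kcal/mol in electronic energy above the complex of the two partners at B3LYP-D3(BJ)/def2-TZVP//B3LYP-D3(BJ)/def2-SVP in the gas phase. Its figure for the whole step is a reaction energy of -55.1 kcal/mol in electronic energy between the minima at the two ends of the path at B3LYP-D3(BJ)/def2-TZVP//B3LYP-D3(BJ)/def2-SVP in the gas phase. From B3LYP-D3(BJ)/def2-SVP to B3LYP-D3(BJ)/def2-TZVP//B3LYP-D3(BJ)/def2-SVP the barrier, counted from the complex of the two partners, moves by 0.4 kcal/mol: the two values count as about the same; both barriers are in electronic energy in the gas phase. Three levels with other functionals remain. The first of these keeps the basis set of the optimisation and yields a barrier of 22.2 kcal/mol in electronic energy above the complex of the two partners at PBE0-D3(BJ)/def2-SVP//B3LYP-D3(BJ)/def2-SVP in the gas phase. The whole step comes out with a reaction energy of -69.8 kcal/mol in electronic energy between the minima at the two ends of the path at PBE0-D3(BJ)/def2-SVP//B3LYP-D3(BJ)/def2-SVP in the gas phase. From B3LYP-D3(BJ)/def2-SVP to PBE0-D3(BJ)/def2-SVP//B3LYP-D3(BJ)/def2-SVP the barrier, counted from the complex of the two partners, moves by 0.4 kcal/mol: the two values count as about the same; both barriers are in electronic energy in the gas phase. The second of these yields a barrier of 27.5 kcal/mol in electronic energy above the complex of the two partners at M06-2X/6-311+G(d,p)//B3LYP-D3(BJ)/def2-SVP in the gas phase. Here the whole step comes out with a reaction energy of -60.6 kcal/mol in electronic energy between the minima at the two ends of the path at M06-2X/6-311+G(d,p)//B3LYP-D3(BJ)/def2-SVP in the gas phase. From B3LYP-D3(BJ)/def2-SVP to M06-2X/6-311+G(d,p)//B3LYP-D3(BJ)/def2-SVP the barrier, counted from the complex of the two partners, rises by 4.9 kcal/mol; both barriers are in electronic energy in the gas phase. The third yields a barrier of 26.8 kcal/mol in electronic energy above the complex of the two partners at ωB97X-D/def2-TZVP//B3LYP-D3(BJ)/def2-SVP in the gas phase. The whole step then carries a reaction energy of -62.5 kcal/mol in electronic energy between the minima at the two ends of the path at ωB97X-D/def2-TZVP//B3LYP-D3(BJ)/def2-SVP in the gas phase. From B3LYP-D3(BJ)/def2-SVP to ωB97X-D/def2-TZVP//B3LYP-D3(BJ)/def2-SVP the barrier, counted from the complex of the two partners, rises by 4.2 kcal/mol; both barriers are in electronic energy in the gas phase.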